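Which bonds have to be made and broken in `CC(C)C[C:4]#[N+:7][CH-:9]/[CH:2]=[N:6]/C>>CC(C)C[c:4]1[n:6](C)[cH:2][cH:9][n:7]1`, and what sits at the atoms that react?

As drawn, from left to right, this step is a ring closure of a C-imidoyl nitrile ylide to an imidazole.

One bond has to be made, C4-N6, and no bond breaks. The reactant is an open chain that runs C4, N7, C9, C2, N6. At one end, C4 carries the isobutyl group through its methylene carbon and is joined to N7 by a triple bond. N7 bears the formal positive charge, and C9, with one hydrogen, bears the formal negative charge. C2 also has one hydrogen and is joined to N6 by a double bond. At the other end, N6 carries a methyl group. The product has a five-membered ring of two nitrogens and three carbons. The new bond C4-N6 joins the two ends of the chain, giving C4 two nitrogen neighbours and N6 three carbon neighbours: C4, C2 and the methyl carbon. With the ring written in alternating single and double bonds, C2-N6 drops to a single bond, C9-C2 rises to a double bond, and C4-N7 is a double bond where the reactant has a triple bond. The product carries no formal charges.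

Electronic energies in the gas phase are used throughout; each reaction energy is taken between the reactant and the product, each at its lowest located minimum; the two levels differ in how the energy is computed, not in the structures: the geometries are those of B3LYP-D3(BJ)/def2-SVP.

For this step the calculation gives a reaction energy of -63.3 kcal/mol at M06-2X/def2-TZVP and of -65.3 kcal/mol at ωB97M-V/def2-TZVP, a shift of -2.0 kcal/mol.

Among the 77 steps counted for this class, the same change of level shifts the reaction energy by -1.7 kcal/mol in the median, by -2.6 kcal/mol to -1.3 kcal/mol in eight of ten; this step, one of those counted, lies inside that span.

For a further step of this class, the class's rule gives that step's reaction energy at ωB97M-V/def2-TZVP as the one at M06-2X/def2-TZVP less 1.7 kcal/mol, usually to within 0.9 kcal/mol (how far that span reaches from its median); it is the shift's spread that the margin measures: how near either level comes to the true value is another matter; a margin of more than half the median (0.9 kcal/mol on 1.7 kcal/mol) leaves the sign of the shift settled in eight cases of ten and its size open between -2.6 kcal/mol and -1.3 kcal/mol: what carries over is which way, not how far.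

Worked on this step, -63.3 kcal/mol less 1.7 kcal/mol makes -65.0 kcal/mol; the calculation at ωB97M-V/def2-TZVP has -65.3 kcal/mol; the difference, 0.3 kcal/mol, is inside the margin; the rule aside, 2.0 kcal/mol separates the value at M06-2X/def2-TZVP from the value at ωB97M-V/def2-TZVP.

How often such an estimate holds was counted on some computed cases of the class; for further cases it may hold less often.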